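Question: for the shift of a hydroxyl group in `C[C:5]1=[N:8][CH:3]([OH:6])ON1>>C[C:5]1([OH:6])NO[CH:3]=[N:8]1`, how high is the barrier, how long are the two changing carbon-oxygen bonds at the saddle point, and what kind of transition state is it?

The forecaster could see the two drawn structures, the list of bonds that change, and the level and medium of the calculation. It saw no energy, no length and no bond order. The reactant `C[C:5]1=[N:8][CH:3]([OH:6])ON1` is a five-membered ring in which C3 bears the hydroxyl oxygen O6 and C5 bears a methyl group, and both carbons are bonded to the ring nitrogen N8. In the product `C[C:5]1([OH:6])NO[CH:3]=[N:8]1` the hydroxyl group stands on C5. Between the two drawings C3-O6 breaks and C5-O6 forms. C5-N8 drops to a single bond, and C3-N8 rises to a double bond. The reacting atoms C3, N8, C5 and O6 make a ring of four atoms at the transition state.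

The forecaster pictured O6 bridging the two carbons in that four-membered arrangement. It reasoned that a shift of an oxygen substituent over three atoms would have poor orbital overlap, so the barrier should be very high. The forecaster thought that what the reactant gives up at C3 would be roughly balanced by what the product acquires, so it expected the two sides to lie close in energy. The forecaster concluded that a step of this kind should have a transition state of symmetric character, with both partial carbon-oxygen bonds stretched to a like degree. It expected the breaking bond to be a little shorter than the forming one, because it pictured the oxygen leaving a tighter carbon for a carbon that would only begin to pyramidalise.

Now the geometry of the saddle point. The calculation gives lengths of 2.32 Å for C5-O6 and 2.30 Å for C3-O6 at the transition state. A word on definitions comes next: charges are IAO charges and bond orders are Wiberg bond orders in the IAO basis, at B3LYP-D3(BJ)/def2-SVP on the data set's geometries. In these terms the calculation gives C5-O6 with a bond order of 0.24 at the transition state and C3-O6 with a bond order of 0.27. The two bonds to nitrogen appear as C5-N8 with a bond order of 1.38 and C3-N8 with a bond order of 1.46. On how far each carbon-oxygen bond has changed: C5-O6 stands at 24% of its change in bond order, and C3-O6 stands at 74% of its change in bond order. Over both bonds, on average the two forming and breaking bonds stand at 49% of their change in bond order. The migrating oxygen carries -0.85 e on O6.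

The energies need a convention: unless something else is named, an energy here is an electronic energy at B3LYP-D3/TZVP in the gas phase, and a barrier is counted from the reactant as the data set optimised it on its own. The energies are the RGD1 data set's own, at B3LYP-D3/TZVP; the set assigned the saddle point to this reaction with a trained classifier and reports no path followed from it at a DFT level; bond orders and charges are ours, at B3LYP-D3(BJ)/def2-SVP on the data set's geometries. The calculation gives a barrier of 55.3 kcal/mol in electronic energy at B3LYP-D3/TZVP in the gas phase (above the reactant as the data set optimised it on its own). The two sides are separated by a reaction energy of 1.4 kcal/mol in electronic energy at B3LYP-D3/TZVP in the gas phase (between the molecules of the two sides, each as the data set optimised it on its own). For the back reaction the calculation gives a 53.9 kcal/mol reverse barrier in electronic energy at B3LYP-D3/TZVP in the gas phase (above the product as the data set optimised it on its own).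

The verdicts come item by item. On the barrier: the blind forecast of 50.0 kcal/mol for the barrier in electronic energy at B3LYP-D3/TZVP in the gas phase (above the reactant as the data set optimised it on its own) lies 5.3 kcal/mol under the calculated value. On the forming bond: the blind forecast of 2.02 Å for C5-O6 at the transition state is 0.30 Å shorter than the calculated value. On the breaking bond: the forecast of 1.95 Å for C3-O6 is 0.35 Å shorter than the calculated value. On the character of the saddle point: the blind forecast that the transition state would be central holds: this is a central transition state.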